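`C[C:8](N[O:6][CH:2]=O)=[CH2:9]`

To make: C2-C9 and C8-O6; to break: C2-O6; the step as drawn: `C[C:8](N[O:6][CH:2]=O)=[CH2:9]>>C[C@:8]1([CH2:9][CH:2]=O)N[O:6]1`. In this step, as in every member of its class, a carbon-carbon bond forms, a carbon-oxygen bond forms, a carbon-oxygen bond breaks and a carbon-carbon double bond becomes a single bond; the members are steps that start from one molecule, all from a public data set and recomputed here. Of a structure only the changing bonds, and which of them have an atom in common, decide on membership; 10 non-hydrogen atoms is the largest member's size. Reactant first, for later me: `[CH2:9]=[C:8](C)N[O:6][CH:2]=O` is one open-chain molecule. C8 is an alkene carbon carrying a methyl group and the nitrogen, and its double bond goes to C9, a methylene end with two hydrogens. The nitrogen carries one hydrogen and is bonded to O6. O6 is the single-bonded oxygen of a formate group, whose carbon C2 carries one hydrogen and a carbonyl oxygen. C2 and C9 are linked through O6, the nitrogen and C8. In the step, C2-O6 breaks and C2-C9 forms: the formyl group passes from O6 to C9. C8-O6 forms and C8-C9 drops to a single bond. At the saddle point, C2, C9, C8 and O6 make up a ring of four atoms. The product `C[C@:8]1([CH2:9][CH:2]=O)N[O:6]1` has a new three-membered ring of C8, the nitrogen and O6, an oxaziridine. C8 is now a stereocentre, with the methyl group, the ring atoms and C9 on it, and C9 is a methylene bonded to the aldehyde carbon C2. Gas phase, electronic energies, barriers from the minimum at the reactant end of the path; the geometries come from B3LYP-D3(BJ)/def2-SVP. 67.3 kcal/mol at M06-2X/def2-TZVP, 64.1 kcal/mol at ωB97M-V/def2-TZVP: this step's barrier moves by -3.2 kcal/mol between the two. Eight of ten of the 125 steps of its class computed alike show a move between -3.8 kcal/mol and -1.8 kcal/mol, with a median of -2.7 kcal/mol: this step lies inside that span. Take the barrier at M06-2X/def2-TZVP of a next step computed alike and add the median of its class; the barrier at ωB97M-V/def2-TZVP should lie within 1.1 kcal/mol of that: it held in eight of ten or more of these steps. If nothing is added, this step's barrier at M06-2X/def2-TZVP is 3.2 kcal/mol off the one at ωB97M-V/def2-TZVP; the class's median added gives a sum of 64.6 kcal/mol, 0.5 kcal/mol away: within the allowance. This step is one of the 125 steps counted.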